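The forecaster looked first at the reaction as drawn, `COC(=O)OC[CH2:4][C:8](=O)[CH:3]=[N+:1]=[N-:5]>>COC(=O)OC[CH2:4][CH:3]=[C:8]=O.[N:1]#[N:5]`.

As drawn, from left to right, this step is a Wolff rearrangement.

On the left, C3 carries the diazo group and is bonded to the carbonyl carbon C8, which holds the chain through C4. On the right, C4 is bonded to C3, C8 is doubly bonded to both C3 and its oxygen, and N1 and N5 leave as dinitrogen. So C4-C3 is the new bond, while C4-C8 and C3-N1 break.

How far should each bond have come at the top of the barrier? The forecaster reasoned that the carbon-nitrogen bond would have to stretch a long way before the migrating carbon could begin to bridge. It reasoned that C3 would attract C4 only once the leaving nitrogen had largely departed. The forecaster expected the new C4-C3 bond to be still long and barely formed at the crest. It expected C4-C8 to be nearly intact. The forecaster concluded that the transition state would be early overall.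

How high a barrier would that make? The forecaster thought that nitrogen loss from a reactant stabilised by its ketone would be demanding. It reasoned that the concerted migration would return some energy as the product began to form. The forecaster expected a barrier under that of nitrogen loss with no migration to assist it.

What do the optimised structures give for the lengths? The path opens with C4-C8 at 1.52 Å at the reactant end of the path and C3-N1 at 1.31 Å. The forming bond comes in with C4-C3 at 2.20 Å at the transition state, and the forecast of 2.30 Å for C4-C3 is 0.10 Å longer than the calculated value and counts as a hit. The bond to nitrogen stands with C3-N1 at 2.21 Å; the forecast of 1.95 Å for C3-N1 is 0.26 Å shorter than the calculated value. The third reacting bond comes in with C4-C8 at 1.59 Å.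

How far has each bond travelled at that point? Charges are IAO charges and bond orders are Wiberg bond orders in the IAO basis, at B3LYP-D3(BJ)/def2-SVP. The three reacting bonds come to a C4-C3 bond order of 0.18 at the transition state, a C3-N1 bond order of 0.21 and a C4-C8 bond order of 0.80. The two remaining bonds on the list show a C8-C3 bond order of 1.36 and an N1-N5 bond order of 2.96. In terms of progress, C3-N1 stands at 85% of its change in bond order, while C4-C3 stands at 18% of its change in bond order. Likewise C4-C8 stands at 18% of its change in bond order, and on average the three forming and breaking bonds stand at 40% of their change in bond order. The step as a whole has a synchronicity of 0.45 at the transition state.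

What kind of crossing is this, then? The blind forecast that the transition state would be early does not hold: this is a central transition state. Along the path the bonds change in one stage, and along the path C4-C3 lags behind C3-N1.

What remains is the energy. Unless something else is named, an energy here is an electronic energy at ωB97M-V/def2-TZVP on geometries from B3LYP-D3(BJ)/def2-SVP in the gas phase, and a barrier is counted from the reactant at its lowest located minimum. The overall step comes to a reaction energy in electronic energy between the separate, relaxed molecules of the two sides at ωB97M-V/def2-TZVP//B3LYP-D3(BJ)/def2-SVP in the gas phase that comes to -33.8 kcal/mol.

And the height of the crest? Keeping the structures of the saddle point and of the minima on both sides as B3LYP-D3(BJ)/def2-SVP gave them, the barrier in electronic energy above the reactant at its lowest located minimum in the gas phase is 45.1 kcal/mol at B3LYP-D3(BJ)/def2-SVP, 37.4 kcal/mol at M06-2X/def2-TZVP, 37.5 kcal/mol at ωB97X-D/6-311+G(d,p), 44.6 kcal/mol at ωB97X-D/def2-SVP and 33.0 kcal/mol at ωB97M-V/def2-TZVP. The blind forecast of 28.0 kcal/mol for the barrier in electronic energy above the reactant at its lowest located minimum at ωB97M-V/def2-TZVP//B3LYP-D3(BJ)/def2-SVP in the gas phase lies 5.0 kcal/mol under the calculated value.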